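`C[C:1]1=[CH:5]CC[CH:6]=[CH:2]1.c1coc([CH:9]=[O:3])n1`

C6-C9 and C5-O3 are the two bonds I have to make, in `C[C:1]1=[CH:5]CC[CH:6]=[CH:2]1.c1coc([CH:9]=[O:3])n1>>C[C:1]1=[CH:2][C@H:6]2CC[C@@H:5]1[O:3][C@@H:9]2c1ncco1`. No bond breaks outright. C1-C5 drops to a single bond, C6-C2 drops to a single bond, C9-O3 drops to a single bond, and C2-C1 rises to a double bond. The step drawn here, read from left to right, is a hetero-Diels-Alder reaction of a diene with a heterodienophile.

I read the partners now. The diene sits in a six-membered ring, with C5 and C6 as its ends and a methyl group on C1. C9 is the aldehyde carbon. It carries O3 and a five-membered ring that holds one oxygen and one nitrogen. In the product, C5 and C6 are linked by three bridges of two atoms each: C1 and C2, the two methylene carbons, and O3 with C9. I turn to the saddle point. The reacting atoms form a ring of six atoms there, and the shape is exo.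

The saddle point and the minima on both sides were optimised at B3LYP-D3(BJ)/def2-SVP. Every other level I use is a single point on those structures. How high is the barrier? What does the whole step release or cost? What does each other level give for these two quantities? I take them one at a time.

What follows is electronic energy at B3LYP-D3(BJ)/def2-SVP in the gas phase, with each barrier counted from the separated molecules, wherever nothing else is named. The calculation gives a barrier of 16.7 kcal/mol at B3LYP-D3(BJ)/def2-SVP in the gas phase, in electronic energy, above the separated molecules. For the whole step it has a reaction energy of -19.3 kcal/mol at B3LYP-D3(BJ)/def2-SVP in the gas phase, in electronic energy, between the separate, relaxed molecules of the two sides.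

Next I take B3LYP/def2-SVP. This single point carries a barrier of 26.5 kcal/mol at B3LYP/def2-SVP//B3LYP-D3(BJ)/def2-SVP in the gas phase, in electronic energy, above the separated molecules. Beside it stands a reaction energy of -11.1 kcal/mol at B3LYP/def2-SVP//B3LYP-D3(BJ)/def2-SVP in the gas phase, in electronic energy, between the separate, relaxed molecules of the two sides. Going from B3LYP-D3(BJ)/def2-SVP to B3LYP/def2-SVP//B3LYP-D3(BJ)/def2-SVP, in electronic energy in the gas phase, raises the barrier, counted from the separated molecules, by 9.8 kcal/mol.

Now I change the basis set, to B3LYP/6-31G(d). Here I have a barrier of 26.1 kcal/mol at B3LYP/6-31G(d)//B3LYP-D3(BJ)/def2-SVP in the gas phase, in electronic energy, above the separated molecules. The whole step comes with a reaction energy of -10.9 kcal/mol at B3LYP/6-31G(d)//B3LYP-D3(BJ)/def2-SVP in the gas phase, in electronic energy, between the separate, relaxed molecules of the two sides. Going from B3LYP-D3(BJ)/def2-SVP to B3LYP/6-31G(d)//B3LYP-D3(BJ)/def2-SVP, in electronic energy in the gas phase, raises the barrier, counted from the separated molecules, by 9.4 kcal/mol.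

Then comes a different functional with a different basis set, M06-2X/6-311+G(d,p). On these structures I note a barrier of 21.3 kcal/mol at M06-2X/6-311+G(d,p)//B3LYP-D3(BJ)/def2-SVP in the gas phase, in electronic energy, above the separated molecules. For the whole step I note a reaction energy of -22.3 kcal/mol at M06-2X/6-311+G(d,p)//B3LYP-D3(BJ)/def2-SVP in the gas phase, in electronic energy, between the separate, relaxed molecules of the two sides. Going from B3LYP-D3(BJ)/def2-SVP to M06-2X/6-311+G(d,p)//B3LYP-D3(BJ)/def2-SVP, in electronic energy in the gas phase, raises the barrier, counted from the separated molecules, by 4.6 kcal/mol.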